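The drawn step is `C(C/[CH:8]=[CH:7]/C(=O)N(C)C)CCCS(C)(=O)=O.[CH:2]1=[CH:3][CH:1]=[CH:5]C1.c1(cc(NC(Nc2cc(cc(C(F)(F)F)c2)C(F)(F)F)=S)cc(C(F)(F)F)c1)C(F)(F)F>>C(CC[C@@H:8]1[C@@H:7](C(=O)N(C)C)[C@@H:5]2[CH:1]=[CH:3][C@H:2]1C2)CCS(C)(=O)=O.FC(c1cc(cc(c1)C(F)(F)F)NC(=S)Nc1cc(cc(C(F)(F)F)c1)C(F)(F)F)(F)F`. Read left to right, the step is a Diels-Alder reaction of an unsaturated carbonyl compound with a thiourea beside it. In the substrate, C7 carries the dimethylamide group, while C8 carries a carbon chain that ends in a methylsulfonyl group. C7-C8 is the alkene bond. The cyclopentadiene has its double bonds at C2-C3 and C1-C5, and C2 and C5 are the ring carbons next to its methylene group. The diaryl thiourea bears two aryl rings with two trifluoromethyl groups on each, and it is drawn unchanged on both sides. In the product, C8-C2 and C7-C5 are new bonds. C7-C8, C2-C3 and C1-C5 each drop to a single bond, and C3-C1 rises to a double bond.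

The forecaster was shown the structures, the changing bonds, the method and the questions, and no number. The forecaster reasoned that the dimethylamide group would be a weak activator, because nitrogen donation would compete with conjugation into the alkene. The alkyl chain on C8 should further reduce the electrophilicity of the alkene. The remote sulfonyl group should have little direct electronic effect. The forecaster argued that the electron-poor aryl rings would make the thiourea a good donor toward the amide oxygen. That contact should withdraw electron density from the alkene and recover part of the lost reactivity. The forecaster concluded that the barrier would lie below that of an unactivated alkene and above that of a strongly activated acrylate. For the bond lengths, the forecaster argued that the carbonyl would polarize the alkene and make C8 the electrophilic end. The acceptor-orbital coefficient should be larger at C8. C8-C2 should therefore be the shorter of the forming bonds at the transition state. The alkyl chain on C8 should moderate that difference.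

A neural network potential named OrbMol v2 produced coordinates and energies. The potential approximates ωB97M-V/def2-TZVPD. Energies and geometries both include a correction from a small network trained on like steps at the potential's target DFT level. For the energies of this step, counting starts at the path's first minimum, in gas-phase electronic energy; in that minimum the molecules form one complex. The calculation finds an 18.2 kcal/mol barrier. The blind guess of 19.0 kcal/mol for the barrier lay 0.8 kcal/mol too high. The whole step comes with a reaction energy of -24.4 kcal/mol, from the first minimum to the last, where the products lie together as one complex. The barrier is counted from one conformer and arrangement of the partners, and a lower one may exist.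

Next comes the bonding at the saddle point. GFN2-xTB provided the Wiberg bond orders. The optimised structure shows C8-C2 with a bond order of 0.38 at the transition state and C7-C5 with a bond order of 0.24. The alkene bond of the substrate appears as C7-C8 with a bond order of 1.46. Around the cyclopentadiene ring stand C2-C3 with a bond order of 1.43, C3-C1 with a bond order of 1.39 and C1-C5 with a bond order of 1.52.

The new bonds in the product give the reference for the distances, with C8-C2 at 1.56 Å at the product end of the path and C7-C5 at 1.58 Å at the product end. The saddle point itself has a C8-C2 length of 2.09 Å at the saddle. The guess of 2.14 Å for C8-C2 came out 0.05 Å too long. The other new bond appears there as C7-C5 at 2.37 Å in the transition structure. The guess of 2.34 Å for C7-C5 turned out 0.03 Å too short. The drawing leaves out a hydrogen bond from a hydrogen on nitrogen of the diaryl thiourea to a carbonyl oxygen, present at all three points. Not drawn is a hydrogen bond at all three points, from another hydrogen on nitrogen of the diaryl thiourea to a carbonyl oxygen. The carbonyl group on the alkene lies away from the diene (exo), and the other approach is not told here.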